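The first thought starts from a drawing: `O[CH:5]([OH:4])[CH:7]1N[CH2:8]1>>O[CH:5]1[CH2:8]N[CH:7]1[OH:4]`. The forecaster reasoned that two groups would trade places between C5 and C7 in a single event. The structures name them. In the three-membered ring of the reactant C7-C8 breaks and C5-C8 forms, which closes a four-membered ring, and C5-O4 breaks while C7-O4 forms, which carries a hydroxyl group from C5 to C7.

The forecaster thought that both travelling groups would have to bond partially to both carbons at once, and it judged that demand awkward. It expected only weak help from the second hydroxyl group on C5 and from the ring nitrogen. It reasoned that the product would still hold a four-membered ring, so the driving force should be small. The forecaster concluded that the barrier estimate should rest on these points. For the geometry, the forecaster assumed that a synchronous exchange would leave both new bonds about midway. It reasoned that C5-C8 should stay longer than C7-O4, with the hydroxyl bridge expected to be tighter. The forecaster concluded that the transition state would be central.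

What has to be known first is whether the exchange has a saddle point of its own. The optimised structure has a single imaginary frequency of 792i cm-1. Does anything interrupt the exchange along the way? The path has a single stage.

Next the height, whose terms need fixing: energies are given in electronic energy at ωB97M-V/def2-TZVP//B3LYP-D3(BJ)/def2-SVP in the gas phase, unless something else is named, and a barrier is counted from the minimum at the reactant end of the path. How far apart do the two ends of the path lie? The calculation has a 0.4 kcal/mol reaction energy in electronic energy between the minima at the two ends of the path at ωB97M-V/def2-TZVP//B3LYP-D3(BJ)/def2-SVP in the gas phase. And what separates them? The path crosses a barrier in electronic energy above the minimum at the reactant end of the path at ωB97M-V/def2-TZVP//B3LYP-D3(BJ)/def2-SVP in the gas phase that comes to 94.4 kcal/mol. The blind forecast of 48.0 kcal/mol for the barrier in electronic energy above the minimum at the reactant end of the path at ωB97M-V/def2-TZVP//B3LYP-D3(BJ)/def2-SVP in the gas phase came out 46.4 kcal/mol too low.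

Where do the atoms stand at the top of that climb? Begin with the bond that closes the new ring. Two values frame it: C5-C8 at 1.54 Å at the product end of the path, and C5-C8 at 2.56 Å at the transition state. The forecast of 2.15 Å for C5-C8 came out 0.41 Å too short. The carbon-oxygen bond that forms is the next one to check. This bond shows C7-O4 at 1.38 Å at the product end of the path, and C7-O4 at 1.83 Å at the transition state. The forecast of 1.95 Å for C7-O4 came out 0.12 Å too long, which counts as a hit.

And the two bonds that have to go? The carbon-carbon bond of the small ring shows C7-C8 at 1.48 Å at the reactant end of the path, and C7-C8 at 1.96 Å at the transition state. The old bond of the hydroxyl oxygen shows C5-O4 at 1.41 Å at the reactant end of the path, and C5-O4 at 2.17 Å at the transition state.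

How far has each bond come, and what measure can say? By bond order is meant the Wiberg bond order in the IAO basis, by charge the IAO charge, at B3LYP-D3(BJ)/def2-SVP. Two atoms change partners, and their charges deserve a check. On the carbon stand a charge of -0.17 e on C8 at the reactant end of the path and a charge of -0.38 e on C8 at the transition state. On the oxygen stand a charge of -0.54 e on O4 at the reactant end of the path and a charge of -0.68 e on O4 at the transition state.

Which bonds carry the motion across the top? Of the stretching of the four forming and breaking bonds in the imaginary mode, C7-O4 makes up 49%, and of the stretching of the four forming and breaking bonds in the imaginary mode, C7-C8 makes up 39%.

The bond orders come last. C5-C8 has made 20% of its change in bond order at the transition state, and C7-O4 has made 39% of its change in bond order. C7-C8 has made 65% of its change in bond order, and C5-O4 has made 78% of its change in bond order. A final check takes all four at once. The four forming and breaking bonds have made 50% of their change in bond order on average. The blind forecast that the transition state would be central holds: this is a central transition state.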